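Let us put on the board what the forecaster could see: the drawing `CC(C)Oc1cc[c:8]([N:6]=[N+:3]=[N-:9])[n:4]c1>>CC(C)Oc1cc[c:8]2[n:6][n:3][n:9][n:4]2c1`, the bonds that change, the level and the medium. It could see no energy, no distance and no geometry of the saddle point. Reading the left side, we have a six-membered ring with one ring nitrogen, N4. C8 is the ring carbon next to N4, and it bears the azide chain N6, N3, N9, with N9 at the free end. An isopropoxy group stands on the ring carbon para to C8. On the right side, a five-membered ring is fused to the six-membered ring. The drawing asks for one new bond, N4-N9, and nothing is marked as breaking.

The step drawn here, read from left to right, is an azide-tetrazole ring closure.

The forecaster reasoned that N9 would swing around to N4 in a six-electron cyclization. It thought the azide would have to bend strongly from its near-linear shape. It expected the main cost of the barrier to lie in that bending and in a partial loss of delocalization in the pyridine ring. The forecaster argued, mistakenly, that the isopropoxy group would feed electron density through the ring toward N4; the group is meta to N4, so its resonance donation does not reach that nitrogen. On the forecaster's premise, that donation should make N4 somewhat more nucleophilic and should ease the barrier modestly. The forecaster pictured a new bond at the transition state still considerably longer than in the product. It assumed that substantial bending would already be done. The forecaster concluded that the transition state would be central. The forecaster guessed a figure for the barrier and another for the new bond.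

Now we leave the drawing and take up the calculation. For the energies on the board, barriers are counted from the reactant at its lowest located minimum; unless something else is named they are given in electronic energy, in the gas phase, at ωB97M-V/def2-TZVP//B3LYP-D3(BJ)/def2-SVP. For this step the calculation gives a barrier of 20.1 kcal/mol in electronic energy above the reactant at its lowest located minimum at ωB97M-V/def2-TZVP//B3LYP-D3(BJ)/def2-SVP in the gas phase. The blind forecast of 21.0 kcal/mol for the barrier in electronic energy above the reactant at its lowest located minimum at ωB97M-V/def2-TZVP//B3LYP-D3(BJ)/def2-SVP in the gas phase came out 0.9 kcal/mol too high, which counts as a hit. Next on the board comes a reaction energy of -5.3 kcal/mol in electronic energy between the separate, relaxed molecules of the two sides at ωB97M-V/def2-TZVP//B3LYP-D3(BJ)/def2-SVP in the gas phase. What about the course of the bonds? Along the path the bonds change in one stage.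

Let us take the new bond. In the calculation it settles at an N4-N9 distance of 1.35 Å at the product end of the path. The optimised saddle point has an N4-N9 distance of 1.97 Å at the transition state. The forecast of 2.05 Å for N4-N9 came out 0.08 Å too long, which counts as a hit.

How far have the electrons moved at that point? For the next entries, by bond order is meant the Wiberg bond order in the IAO basis, by charge the IAO charge, at B3LYP-D3(BJ)/def2-SVP. The ring nitrogen carries a charge of -0.30 e on N4 at the reactant end of the path, then a charge of -0.17 e on N4 at the transition state. The azide terminus carries a charge of -0.15 e on N9 at the reactant end of the path, then a charge of -0.09 e on N9 at the transition state. Among the bonds, the saddle point has a bond order of 0.46 for N4-N9, with a bond order of 1.16 for C8-N6 and a bond order of 2.07 for N3-N9. N4-N9 has covered 37% of the way to its product bond order. As for its place on the path, the blind forecast that the transition state would be central does not hold: this is an early transition state.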